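`COC/[N:7]=[C:4](\C)[O:2][C:9](C)=O`

A: N7-C9 has to form and O2-C9 has to break. The acetyl group on O2 moves its carbon, C9, over to N7, all in one step.

B: What stands at each end of that step?

A: At the start stands `COC/[N:7]=[C:4](\C)[O:2][C:9](C)=O`. N7 carries the methoxymethyl group and a double bond to C4. C4 carries a methyl group and O2, and O2 carries the acetyl group whose carbonyl carbon is C9. At the end stands `COC[N:7]([C:4](C)=[O:2])[C:9](C)=O`, where N7 is bonded to three carbons: that of the methoxymethyl group, C4 and C9. C4-O2 rises to a double bond and C4-N7 drops to a single bond.

B: And where do the structures of the step come from?

A: The saddle point and the minima on both sides were optimised at B3LYP-D3(BJ)/def2-SVP in gas phase. Every other level is a single point on those structures.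

B: Then the questions are open. How high is the barrier at each level? What does the reaction energy come to? How far does each single point stand from the geometry's own level?

A: Energies need a convention: unless something else is named, an energy here is an electronic energy at B3LYP-D3(BJ)/def2-SVP in the gas phase, and a barrier is counted from the reactant at its lowest located minimum. The passage of C9 from O2 to N7 faces a 16.4 kcal/mol barrier in electronic energy above the reactant at its lowest located minimum at B3LYP-D3(BJ)/def2-SVP in the gas phase.

B: And the single points, taken one at a time?

A: The first of them yields a 17.2 kcal/mol barrier in electronic energy above the reactant at its lowest located minimum at B3LYP/6-31G(d)//B3LYP-D3(BJ)/def2-SVP in the gas phase.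

B: The next one?

A: For the saddle point of this transfer, the next single point yields a 16.4 kcal/mol barrier in electronic energy above the reactant at its lowest located minimum at B3LYP-D3(BJ)/def2-TZVP//B3LYP-D3(BJ)/def2-SVP in the gas phase.

B: And the two remaining levels?

A: One of them gives a 20.4 kcal/mol barrier in electronic energy above the reactant at its lowest located minimum at M06-2X/6-311+G(d,p)//B3LYP-D3(BJ)/def2-SVP in the gas phase. The other gives a 21.1 kcal/mol barrier in electronic energy above the reactant at its lowest located minimum at M06-2X/def2-TZVP//B3LYP-D3(BJ)/def2-SVP in the gas phase.

B: Now the two ends of the step. What separates the starting molecule from the one with C9 on N7?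

A: The step comes with a reaction energy of -20.4 kcal/mol in electronic energy between the separate, relaxed molecules of the two sides at B3LYP-D3(BJ)/def2-SVP in the gas phase. Taking the single points in their order, the first gives a reaction energy of -16.9 kcal/mol in electronic energy between the separate, relaxed molecules of the two sides at B3LYP/6-31G(d)//B3LYP-D3(BJ)/def2-SVP in the gas phase. The second gives a reaction energy of -17.9 kcal/mol in electronic energy between the separate, relaxed molecules of the two sides at B3LYP-D3(BJ)/def2-TZVP//B3LYP-D3(BJ)/def2-SVP in the gas phase.

B: And the remaining two?

A: The third gives a reaction energy of -18.7 kcal/mol in electronic energy between the separate, relaxed molecules of the two sides at M06-2X/6-311+G(d,p)//B3LYP-D3(BJ)/def2-SVP in the gas phase. The fourth gives a reaction energy of -17.4 kcal/mol in electronic energy between the separate, relaxed molecules of the two sides at M06-2X/def2-TZVP//B3LYP-D3(BJ)/def2-SVP in the gas phase.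

B: Back to the barrier. How far does each single point stand from the geometry's own level, in that order?

A: Going from B3LYP-D3(BJ)/def2-SVP to B3LYP/6-31G(d)//B3LYP-D3(BJ)/def2-SVP, in electronic energy in the gas phase, moves the barrier, counted from the reactant at its lowest located minimum, by 0.8 kcal/mol, which counts as about the same. Taking the second, going from B3LYP-D3(BJ)/def2-SVP to B3LYP-D3(BJ)/def2-TZVP//B3LYP-D3(BJ)/def2-SVP, in electronic energy in the gas phase, moves the barrier, counted from the reactant at its lowest located minimum, by 0.0 kcal/mol, which counts as about the same.

B: And the last two?

A: For the third, going from B3LYP-D3(BJ)/def2-SVP to M06-2X/6-311+G(d,p)//B3LYP-D3(BJ)/def2-SVP, in electronic energy in the gas phase, raises the barrier, counted from the reactant at its lowest located minimum, by 3.9 kcal/mol. For the fourth, going from B3LYP-D3(BJ)/def2-SVP to M06-2X/def2-TZVP//B3LYP-D3(BJ)/def2-SVP, in electronic energy in the gas phase, raises the barrier, counted from the reactant at its lowest located minimum, by 4.7 kcal/mol.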